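`Fc1cc(F)cc([C:8]2=[CH:1][C@@H:5]3O[C@H:7]2[CH:9]=[CH:6]3)c1>>Fc1cc(F)cc([C:8]#[CH:1])c1.o1[cH:5][cH:6][cH:9][cH:7]1`

`CC(=O)N(C)[C:8]1=[CH:1][C@H:5]2O[C@@H:7]1[CH:9]=[CH:6]2>>CC(=O)N(C)[C:8]#[CH:1].o1[cH:5][cH:6][cH:9][cH:7]1`

Read from left to right, both reactions drawn here are of one class: each is a retro-Diels-Alder loss of an alkyne from a 7-oxanorbornadiene to a furan.

One swap separates the two: the group on C8. The 3,5-difluorophenyl member has a benzene ring there, bonded through a ring carbon, with a fluorine at each of the two positions meta to that carbon. The acetyl(methyl)amino member has a nitrogen there, and that nitrogen also carries a methyl group and an acetyl group. The rest of the two reactants is identical.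

The skeleton, for both: C5 and C7 are the bridgeheads, each bonded to the ring oxygen. Two two-carbon bridges link them as well: C1 and C8 with a double bond between them, C6 and C9 with another. The six carbons make a six-membered ring, and the oxygen spans it.

Reading left to right, two bonds break, C5-C1 and C7-C8, and no bond forms between atoms that were apart. As drawn, C8-C1 goes from double to triple, C5-C6 rises to a double bond, C9-C7 rises to a double bond, and C6-C9 drops to a single bond.

The changed group sits directly on a reacting atom, C8, and stays there throughout.

The products: the oxygen with C5, C6, C9 and C7 makes up the five-membered ring of furan, the same molecule from both members. The other product is an alkyne with a hydrogen on C1, bearing on C8 the 3,5-difluorophenyl group in one member and the acetyl(methyl)amino group in the other.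

All barriers here are electronic energies in the gas phase; the two barriers have the same kind of zero: the reactant at its lowest located minimum; both levels use one set of geometries, optimised at B3LYP-D3(BJ)/def2-SVP; gaps of 1.0 kcal/mol or less are left uncalled.

The 3,5-difluorophenyl member comes to a barrier of 37.5 kcal/mol at M06-2X/def2-TZVP, the acetyl(methyl)amino member to one of 40.4 kcal/mol; the gap is 2.9 kcal/mol, and the lower barrier is the 3,5-difluorophenyl member's.

The 3,5-difluorophenyl member's barrier stands at 41.5 kcal/mol and the acetyl(methyl)amino member's at 44.4 kcal/mol at ωB97M-V/def2-TZVP; the 3,5-difluorophenyl member's is the lower by 2.9 kcal/mol.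

With the change of level the 3,5-difluorophenyl member's barrier moves by +4.0 kcal/mol and the acetyl(methyl)amino member's by +4.0 kcal/mol: taken as the acetyl(methyl)amino member's barrier less the 3,5-difluorophenyl member's, the gap is +2.9 kcal/mol before the change and after, the same to the tenth.

Among 202 counted pairs that 157 reactions of the class form, the sizes of the moves have these medians: 3.9 kcal/mol for a barrier, 0.2 kcal/mol for a gap; for eight of ten gaps the move is 0.4 kcal/mol or less; counted over the 83 pairs whose gap is called at M06-2X/def2-TZVP: the same order at ωB97M-V/def2-TZVP in 77, the other order in none, too close to call in 6; this pair is among those counted.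

Where a further pair of the class comes in, the gap at M06-2X/def2-TZVP carries over to ωB97M-V/def2-TZVP as it is, within 0.4 kcal/mol in eight cases of ten; the barriers themselves move at least twice as far: 3.9 kcal/mol in the median against 0.2 kcal/mol; these numbers leave aside how near either level comes to the truth.

The gap of this pair moves by 0.0 kcal/mol, which lies within the 0.4 kcal/mol that covers eight cases of ten; and the order stands: the lower barrier is the 3,5-difluorophenyl member's at M06-2X/def2-TZVP and at ωB97M-V/def2-TZVP.

How often such an estimate holds was counted on some computed cases of the class; for further cases it may hold less often.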